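Start with the drawing: `Cl[C@H:3]1[CH2:2][C@H:10]2[CH:6]=[CH:11][C@@H:1]1[CH:7]=[CH:5]2>>Cl[CH:3]=[CH2:2].[cH:10]1[cH:6][cH:11][cH:1][cH:7][cH:5]1`. The only substituent is the chlorine, and it sits on C3. C3 is bonded to the bridgehead C1, and its neighbour in the bridge is C2, a bare methylene bonded to the other bridgehead, C10. Each bridgehead carries one hydrogen and two alkene carbons: C11 and C7 on C1, C6 and C5 on C10. The two alkene pairs are C6-C11 and C7-C5. Read as a whole, the left-hand side is a six-membered ring holding two double bonds, spanned by a saturated two-carbon bridge.

Compare the two sides and the bookkeeping is simple. C1-C3 and C10-C2 break, and those are the only two bonds that go. C3-C2 rises to a double bond. The bridge leaves as `C=CCl`. The six ring carbons stay behind as `[cH:10]1[cH:6][cH:11][cH:1][cH:7][cH:5]1`, drawn with all six ring bonds alike. C10-C6, C10-C5, C11-C1 and C1-C7 gain double-bond character, while C6-C11 and C7-C5 give some of theirs up.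

As drawn, from left to right, this step is a retro-Diels-Alder loss of an alkene from a bicyclooctadiene to an arene.

The chlorine is what tells the two ends of the bridge apart. The forecaster reasoned that the chlorine on C3 would help that carbon through its lone pairs as it lost a bond. The forecaster assumed that the bond to a chlorinated carbon would be somewhat weaker from the start. From the structures one would then expect C1-C3 to stretch further and earlier, with C10-C2 lagging behind. The forecaster pictured one continuous stage with no intermediate on the way. It expected the transition state to sit roughly midway along the path. For the height, the forecaster reasoned that this step would need heating. It thought that the chlorine should bring the barrier down by weakening C1-C3, and that the pull of the forming benzene ring should keep it from going higher.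

Now to the calculation and the path itself. Unless something else is named, an energy here is an electronic energy at B3LYP-D3(BJ)/def2-SVP in the gas phase, and a barrier is counted from the minimum at the reactant end of the path. The bond orders are of Wiberg's kind, in the IAO basis and the charges are IAO charges. Two things are worth reading at each stop, the length and the bond order, and the two bridge bonds are the ones to read them on. The first place to look at them is right at the foot of the climb. 1% into the stretch of the path in which the bonds change, the electronic energy at B3LYP-D3(BJ)/def2-SVP in the gas phase stands at 5.3 kcal/mol above the minimum at the reactant end of the path; C10-C2 is 1.66 Å long (bond order 0.92), C1-C3 is 1.70 Å long (0.89).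

The next thing to find is the top. Where on the path does the transition state lie? The transition state comes at 45% of the stretch of the path in which the bonds change. The blind forecast that the transition state would be central holds: judged by how far the bond changes have come, the transition state is central.

How high is that top? The climb comes out as a barrier of 30.7 kcal/mol in electronic energy above the minimum at the reactant end of the path at B3LYP-D3(BJ)/def2-SVP in the gas phase. Right beside it stands a barrier of 37.6 kcal/mol in electronic energy above the minimum at the reactant end of the path at ωB97M-V/def2-TZVP//B3LYP-D3(BJ)/def2-SVP in the gas phase. Back to the first of these figures: the blind forecast of 34.0 kcal/mol for the barrier in electronic energy above the minimum at the reactant end of the path at B3LYP-D3(BJ)/def2-SVP in the gas phase lies 3.3 kcal/mol over the calculated value.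

Next comes the sequence of the two bridge bonds. Do they go together or one after the other? C1-C3 is half changed at 43% of the stretch of the path in which the bonds change, and C10-C2 is half changed at 47% of that stretch. The blind forecast that C1-C3 would change before C10-C2 along the path stays open: the calculation does not settle it.

Is there a stop anywhere along the way, a place where the path pauses at an intermediate? The forecast that the path would run in one stage holds: the path runs in one stage.

Past the top, the same two bonds are the ones to read again, now from the far side of the saddle point. 73% into the stretch of the path in which the bonds change, the electronic energy at B3LYP-D3(BJ)/def2-SVP in the gas phase stands at 21.1 kcal/mol above the minimum at the reactant end of the path; C10-C2 is 2.33 Å long (bond order 0.17), C1-C3 is 2.40 Å long (0.15). The point at 73% of that stretch is not the path's end: its energy stands 28.9 kcal/mol above the minimum at the product end of the path. The calculation gives a -7.8 kcal/mol reaction energy in electronic energy between the minima at the two ends of the path at B3LYP-D3(BJ)/def2-SVP in the gas phase.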